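Look at what sits on the reacting atoms in `C/[C:4](C[CH2:5][CH:3]=O)=[N:7]/N>>C[C:4]1([N:7](N)[CH:3]=O)C[CH2:5]1`: C4 bears a methyl group, a methylene link and a double bond to N7, N7 bears an amino group, and C5 is a methylene carbon attached to C3, the carbon of an aldehyde group. The class of this step gathers steps that start from one molecule, drawn from a public data set and recomputed alike, in each of which, as here, a carbon-carbon bond forms, a carbon-nitrogen bond forms, a carbon-carbon bond breaks and a carbon-nitrogen double bond becomes a single bond. For the class it counts which bonds change and which of them share an atom, nothing else in the molecule; no member has more than 10 non-hydrogen atoms.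

What do you have in front of you? The reactant is a hydrazone on an open chain of five carbons, with the methyl group at one end and the aldehyde group at the other, and two methylene groups separate C4 from C3. Which bonds change, and between which atoms? C5-C3 breaks, and the aldehyde carbon parts from the chain. C5-C4 forms, between two carbons that the unlabelled methylene group already links. C3-N7 forms, and C4-N7 drops to a single bond. Where do these changes meet? At the saddle point, C3, C5, C4 and N7 form a ring of four atoms. And what is new in the product? You now see a three-membered carbon ring made of C4, C5 and the unlabelled methylene carbon. On that ring, C4 bears the methyl group and N7, while N7 bears the amino group and C3, now a formyl carbon, which makes N7 an amide nitrogen.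

The geometries come from B3LYP-D3(BJ)/def2-SVP; the barriers, electronic energies in the gas phase, count from the minimum at the reactant end of the path. From B3LYP-D3(BJ)/def2-SVP to ωB97M-V/def2-TZVP this step's barrier goes from 73.3 kcal/mol to 72.0 kcal/mol: by -1.3 kcal/mol. Its class, 101 steps computed alike, has a median of -0.3 kcal/mol for that change, with eight of ten from -3.8 kcal/mol to +4.2 kcal/mol: this step lies inside that span. The class's median move is small, -0.3 kcal/mol, so it is the allowance that counts; for a next step computed alike expect the barrier at ωB97M-V/def2-TZVP within 4.5 kcal/mol of its barrier at B3LYP-D3(BJ)/def2-SVP plus the class's median: in the class itself that held for eight of ten or more of the steps. With nothing added this step's barrier at B3LYP-D3(BJ)/def2-SVP lies 1.3 kcal/mol from the one at ωB97M-V/def2-TZVP; the class's median brings it to 73.0 kcal/mol, which is 1.0 kcal/mol off: within the allowance. This step is one of the 101 steps counted.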